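Groups first. In `COC(=O)O[C:8]1=[CH:4]CCCC1` the methyl carbonate group sits through its oxygen on C8, one end of the ring double bond, and C4, the other end, carries one hydrogen. In `[CH:3]#[N+:6][CH2-:2]` N6 has the formal positive charge and stands between C3, a carbon with one hydrogen, and C2, a methylene end with the formal negative charge. The step as drawn: `[CH:3]#[N+:6][CH2-:2].COC(=O)O[C:8]1=[CH:4]CCCC1>>COC(=O)O[C@@:8]12CCCC[C@@H:4]1[CH2:2][N:6]=[CH:3]2`. The step drawn here, read from left to right, is a 1,3-dipolar cycloaddition of a nitrile ylide to an alkene. C3-C8 forms, C2-C4 forms, C3-N6 drops to a double bond, and C8-C4 drops to a single bond. The product has a five-membered ring holding the nitrogen, fused to the six-membered ring.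

How high should the climb be? The forecaster reasoned that the dipole would react fastest with electron-poor partners. It reasoned that the oxygen on C8 would push electron density into the alkene, so the orbital match should be mediocre. The forecaster judged the carbonate oxygen less donating than a plain ether oxygen, and it thought this would soften the mismatch. The forecaster expected a barrier above that of an activated alkene, but it reasoned that the reactivity of nitrile ylides would hold the barrier back.

What about the overall energy? The forecaster reasoned that two new carbon-carbon single bonds would outweigh the pi bonds lost from the alkene and the nitrile, and it expected the zwitterionic character of the ylide to vanish as well. The quaternary centre at C8 and the ring fusion should take some of that back, but the forecaster still expected a strongly downhill step.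

For the numbers, unless something else is named, barriers are counted from the separated molecules and given in electronic energy, in the gas phase, at ωB97M-V/def2-TZVP//B3LYP-D3(BJ)/def2-SVP. The calculation gives a 10.7 kcal/mol barrier at ωB97M-V/def2-TZVP//B3LYP-D3(BJ)/def2-SVP in the gas phase, in electronic energy, above the separated molecules. The blind forecast of 12.0 kcal/mol for the barrier in electronic energy above the separated molecules at ωB97M-V/def2-TZVP//B3LYP-D3(BJ)/def2-SVP in the gas phase came out 1.3 kcal/mol too high, which counts as a hit.

Now the other kinds of energy for the same saddle point. With zero-point energy included, the step stands at a 12.0 kcal/mol barrier at ωB97M-V/def2-TZVP//B3LYP-D3(BJ)/def2-SVP in the gas phase, in electronic energy with zero-point energy, above the separated molecules. Enthalpy brings an 11.4 kcal/mol barrier at ωB97M-V/def2-TZVP//B3LYP-D3(BJ)/def2-SVP in the gas phase, in enthalpy, above the separated molecules. Harmonic free energy brings a 24.5 kcal/mol barrier at ωB97M-V/def2-TZVP//B3LYP-D3(BJ)/def2-SVP in the gas phase, in free energy (harmonic, 1 atm), above the separated molecules. As a shift, the barrier, counted from the separated molecules, rises by 13.8 kcal/mol when free energy (harmonic, 1 atm) takes the place of electronic energy at B3LYP-D3(BJ)/def2-SVP in the gas phase.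

The treatment of low modes after Grimme gives each vibration an entropy between that of a harmonic oscillator and that of a free rotor, the softer the vibration the closer to the rotor, while zero-point energy and enthalpy stay harmonic. With that treatment the climb comes to a 24.6 kcal/mol barrier at ωB97M-V/def2-TZVP//B3LYP-D3(BJ)/def2-SVP in the gas phase, in free energy (low modes after Grimme, 1 atm), above the separated molecules.

The standard state is the remaining switch. The harmonic route then gives a 22.6 kcal/mol barrier at ωB97M-V/def2-TZVP//B3LYP-D3(BJ)/def2-SVP in the gas phase, in free energy (harmonic, 1 M), above the separated molecules. The low-mode route gives a 22.7 kcal/mol barrier at ωB97M-V/def2-TZVP//B3LYP-D3(BJ)/def2-SVP in the gas phase, in free energy (low modes after Grimme, 1 M), above the separated molecules.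

Now where the step leads. The path ends on a -70.0 kcal/mol reaction energy at ωB97M-V/def2-TZVP//B3LYP-D3(BJ)/def2-SVP in the gas phase, in electronic energy, between the minima at the two ends of the path. The same pair of minima shows a -60.9 kcal/mol reaction energy at B3LYP-D3(BJ)/def2-SVP in the gas phase, in electronic energy, between the minima at the two ends of the path. The relaxed partners show a -75.4 kcal/mol reaction energy at ωB97M-V/def2-TZVP//B3LYP-D3(BJ)/def2-SVP in the gas phase, in electronic energy, between the separate, relaxed molecules of the two sides. The blind forecast of -58.0 kcal/mol for the reaction energy in electronic energy between the separate, relaxed molecules of the two sides at ωB97M-V/def2-TZVP//B3LYP-D3(BJ)/def2-SVP in the gas phase came out 17.4 kcal/mol too high.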